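To make and to break: in `C[C:6](C)=[CH:2]N.C=[CH:4][NH:7]C>>C=[CH:4][C@@H:2](N)[C:6](C)(C)[NH:7]C` the bonds C4-C2 and N7-C6 have to form and N7-C4 has to break. In this step, as in every member of its class, a carbon-carbon bond forms, a carbon-nitrogen bond forms, a carbon-nitrogen bond breaks and a carbon-carbon double bond becomes a single bond; the members are steps that start from two molecules, all from a public data set and recomputed here. The class takes in which changing bonds share an atom and leaves out all else in a structure; in size the members go up to 10 non-hydrogen atoms. One molecule, `C[C:6](C)=[CH:2]N`, is an alkene with an amino group on one end of its double bond: C2 carries that amino group and one hydrogen, and C6, at the other end, carries two methyl groups. The other molecule, `C=[CH:4][NH:7]C`, is a vinyl amine: C4 carries one hydrogen and is double-bonded to a methylene end, and N7, bonded to C4, carries a methyl group and one hydrogen. The double bond C6-C2 drops to a single bond, and each of its carbons takes one end of the broken N7-C4 bond: C2 takes C4, and C6 takes N7. At the saddle point, C4, C2, C6 and N7 stand in a ring of four atoms. In the open-chain product `C=[CH:4][C@@H:2](N)[C:6](C)(C)[NH:7]C`, C2 now bears a vinyl group beside its amino group and its hydrogen, and is a stereocentre, drawn as one configuration. C6 now bears the methylamino group beside its two methyl groups and has no hydrogen. Barriers from the separated molecules, in electronic energy, in the gas phase, on geometries optimised at B3LYP-D3(BJ)/def2-SVP. At B3LYP-D3(BJ)/def2-SVP this step's barrier is 59.2 kcal/mol, at ωB97M-V/def2-TZVP 62.1 kcal/mol: a move by +2.9 kcal/mol. Of its class 217 steps are computed alike: for them that move has a median of +3.7 kcal/mol, and eight of ten lie between +2.1 kcal/mol and +5.5 kcal/mol: this step lies inside that span. Take the barrier at B3LYP-D3(BJ)/def2-SVP of a next step computed alike and add the median of its class; the barrier at ωB97M-V/def2-TZVP should lie within 1.8 kcal/mol of that: it held in eight of ten or more of these steps. With nothing added this step's barriers at B3LYP-D3(BJ)/def2-SVP and at ωB97M-V/def2-TZVP lie 2.9 kcal/mol apart; adding the median gives 62.9 kcal/mol and leaves 0.8 kcal/mol: within the allowance. The 217 steps counted include this step.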